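`C=C(C)[N:7]=[C:5]=N.[H][H]`

On seeing the structures, the forecaster thought of a four-center addition of dihydrogen across one cumulated carbon-nitrogen double bond. The drawn structures fix the bookkeeping. C5-Ha forms, N7-Hb forms, and Hb-Ha breaks. N7 carries the isopropenyl group, and C5 is the central carbon between the two nitrogen atoms. The names used below are these: partner A is `[H][H]`, which bears Hb and Ha, and partner B is `C=C(C)[N:7]=[C:5]=N`, which bears C5 and N7.

The forecaster reasoned that the cyclic arrangement would force the strong bond of the hydrogen molecule to be given up before the new bonds could pay for it. It reasoned that the hydrogen molecule would have to polarise, with a hydride-like end expected to turn toward the central carbon and a protic end expected to turn toward the nitrogen lone pair. The forecaster judged the central carbon of the heteroallene to be electrophilic and the nitrogen lone pairs to be available, so that the addition should be easier than that to a plain alkene or imine. The isopropenyl group was expected to take some basicity from N7 by conjugation, and the forecaster assumed that its effect on the barrier would be small because it is placed on nitrogen. From this the forecaster inferred a barrier of the size it thought typical for uncatalysed additions of this type. For the geometry, the forecaster pictured the bond between the two hydrogen atoms as strongly stretched and the new bond to nitrogen as still long. Old bond breaking and new bond making should then both be partial, and the forecaster concluded that the saddle point would be central.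

In the optimised saddle point the reacting atoms close a ring of four atoms, and the vibrational analysis shows a single imaginary frequency of 2092i cm-1. The bond to nitrogen comes out with N7-Hb measuring 1.38 Å at the transition state; the forecast of 1.35 Å for N7-Hb was 0.03 Å too short, which counts as a hit. The hydrogen molecule starts with Hb-Ha measuring 0.76 Å at the reactant end of the path, and the saddle point has Hb-Ha measuring 1.02 Å at the transition state. On this distance, the forecast of 1.25 Å for Hb-Ha was 0.23 Å too long. The remaining contact of the ring is C5-Ha measuring 1.55 Å.

How far have the bonds come at this point? A convention is needed: by bond order is meant the Wiberg bond order in the IAO basis, by charge the IAO charge, at B3LYP-D3(BJ)/def2-SVP. Bond by bond, C5-Ha has covered 39% of the way to its product bond order at the transition state, N7-Hb has covered 38% of the way to its product bond order, and Hb-Ha has covered 64% of the way to its product bond order. Over the ring, the three forming and breaking bonds have made 47% of their change in bond order on average. The blind forecast that the transition state would be central holds: this is a central transition state.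

What remains is the height of the saddle point. For the energies, barriers are counted from the complex of the two partners; unless something else is named they are given in electronic energy, in the gas phase, at ωB97M-V/def2-TZVP//B3LYP-D3(BJ)/def2-SVP. The calculation gives a barrier in electronic energy above the complex of the two partners at ωB97M-V/def2-TZVP//B3LYP-D3(BJ)/def2-SVP in the gas phase that comes to 62.2 kcal/mol. The blind forecast of 50.0 kcal/mol for the barrier in electronic energy above the complex of the two partners at ωB97M-V/def2-TZVP//B3LYP-D3(BJ)/def2-SVP in the gas phase was 12.2 kcal/mol too low.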